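Which bonds change in the step `CN(C)C(=O)[C:10]1=[CH:1][C@H:4]2[CH2:6][CH2:11][C@@H:9]1[C:7](C#N)=[C:2]2C#N>>CN(C)C(=O)[c:10]1[cH:1][cH:4][c:2](C#N)[c:7](C#N)[cH:9]1.[CH2:6]=[CH2:11]`, and what does each reacting atom bear once it is over? As drawn, from left to right, this step is a retro-Diels-Alder loss of an alkene from a bicyclooctadiene to an arene. The reactant `CN(C)C(=O)[C:10]1=[CH:1][C@H:4]2[CH2:6][CH2:11][C@@H:9]1[C:7](C#N)=[C:2]2C#N` carries a dimethylamide group on C10, bonded through its carbonyl carbon, and one cyano group each on C7 and C2. C1, the double-bond partner of C10, bears one hydrogen. C10 is bonded to the bridgehead C9, and C1 to the other bridgehead, C4; each bridgehead bears one hydrogen. Three bridges join C4 and C9. The first is the unit of C1 and C10, drawn with a double bond. The second is the unit of C2 and C7, also drawn with a double bond, with C2 bonded to C4 and C7 bonded to C9. The third is the saturated unit of C6 and C11, two methylene carbons with no group beyond hydrogen, with C6 bonded to C4 and C11 bonded to C9.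

Two bonds break: C4-C6 and C9-C11, the links of the methylene bridge to the two bridgeheads. C11-C6 rises to a double bond, and this bridge leaves as ethene, `C=C`. C4-C1, C4-C2, C10-C9 and C9-C7, drawn single in the reactant, gain double-bond character. C1-C10 and C7-C2, drawn double in the reactant, give up double-bond character. New in the product `CN(C)C(=O)[c:10]1[cH:1][cH:4][c:2](C#N)[c:7](C#N)[cH:9]1` is the six-membered benzene ring of C10, C1, C4, C2, C7 and C9, which bears the dimethylamide group on C10 and the cyano groups on the neighbours C2 and C7.

In this class one molecule passes through the saddle point; level, geometries and harmonic frequencies: B3LYP-D3(BJ)/def2-SVP, gas phase; both barriers count from the reactant at its lowest located minimum. Zero-point energy is what a molecule's vibrations keep at absolute zero; a barrier takes in its change from starting point to saddle point. The barrier goes from 29.7 kcal/mol in electronic energy to 26.8 kcal/mol with zero-point energy: by -2.9 kcal/mol. Four in five of 113 counted reactions of the class show a correction from -3.0 kcal/mol to -2.5 kcal/mol, median -2.7 kcal/mol. A margin of 0.3 kcal/mol around the electronic barrier less 2.7 kcal/mol took in at least four in five of these reactions: keep it for a further reaction. Here: 27.0 kcal/mol with the median correction, 26.8 kcal/mol by the calculation: 0.2 kcal/mol apart, inside the margin.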